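How far does the barrier of this step differ from one level of theory to the next, if the structures stay as they are?

Let us take it slowly and begin with the ring of atoms in which the bonds change, and for that we need the reaction as drawn: `F[C:3]([CH:9]=[CH2:4])=[CH2:1].COC(=O)C[CH:6]=[O:8]>>COC(=O)C[C@@H:6]1[CH2:4][CH:9]=[C:3](F)[CH2:1][O:8]1`. At the saddle point the reacting atoms form a ring of six, made up of C1, C3, C9, C4, C6 and O8, and the shape is endo. As drawn, from left to right, this step is a hetero-Diels-Alder reaction of a diene with a heterodienophile.

Now walk round that ring with the two sides of the reaction in view. Two bonds form, C4-C6 and C1-O8. C9-C3 rises to a double bond. C4-C9 drops to a single bond, C3-C1 drops to a single bond, and C6-O8 drops to a single bond. The fluorine stays on C3, and the ester side chain stays on C6.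

The saddle point and the minima on both sides were optimised at B3LYP-D3(BJ)/def2-SVP, and every other level here is a single point on those structures. Three questions are open, then. How high is the barrier at the level of the optimisation? What does each of the other levels give for that same saddle point? And what does each give for the reaction energy?

The level is B3LYP-D3(BJ)/def2-SVP in the gas phase, the energies are given in electronic energy and a barrier is counted from the separated molecules, unless something else is named. For the climb to the saddle point, the calculation gives a 21.1 kcal/mol barrier in electronic energy above the separated molecules at B3LYP-D3(BJ)/def2-SVP in the gas phase. Across the whole step there is a reaction energy that comes to -27.6 kcal/mol in electronic energy between the separate, relaxed molecules of the two sides at B3LYP-D3(BJ)/def2-SVP in the gas phase.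

We can take the other levels by their names, beginning with B3LYP/6-31G(d). For the same saddle point we now have a 28.7 kcal/mol barrier in electronic energy above the separated molecules at B3LYP/6-31G(d)//B3LYP-D3(BJ)/def2-SVP in the gas phase. The two sides of the step are separated by a reaction energy that comes to -21.6 kcal/mol in electronic energy between the separate, relaxed molecules of the two sides at B3LYP/6-31G(d)//B3LYP-D3(BJ)/def2-SVP in the gas phase. As for the shift, with B3LYP-D3(BJ)/def2-SVP as the reference, B3LYP/6-31G(d)//B3LYP-D3(BJ)/def2-SVP gives a barrier, counted from the separated molecules, that is 7.6 kcal/mol higher, in electronic energy in the gas phase.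

Two levels remain, ωB97M-V/def2-TZVP and ωB97X-D/6-311+G(d,p), and we go through them in that order. The first of them brings a 27.0 kcal/mol barrier in electronic energy above the separated molecules at ωB97M-V/def2-TZVP//B3LYP-D3(BJ)/def2-SVP in the gas phase. Its figure for the whole step is a reaction energy that comes to -28.1 kcal/mol in electronic energy between the separate, relaxed molecules of the two sides at ωB97M-V/def2-TZVP//B3LYP-D3(BJ)/def2-SVP in the gas phase. Its shift can be put in one sentence: with B3LYP-D3(BJ)/def2-SVP as the reference, ωB97M-V/def2-TZVP//B3LYP-D3(BJ)/def2-SVP gives a barrier, counted from the separated molecules, that is 5.9 kcal/mol higher, in electronic energy in the gas phase.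

The last level yields a 26.4 kcal/mol barrier in electronic energy above the separated molecules at ωB97X-D/6-311+G(d,p)//B3LYP-D3(BJ)/def2-SVP in the gas phase. For the two sides it has a reaction energy that comes to -27.5 kcal/mol in electronic energy between the separate, relaxed molecules of the two sides at ωB97X-D/6-311+G(d,p)//B3LYP-D3(BJ)/def2-SVP in the gas phase. And for its shift, with B3LYP-D3(BJ)/def2-SVP as the reference, ωB97X-D/6-311+G(d,p)//B3LYP-D3(BJ)/def2-SVP gives a barrier, counted from the separated molecules, that is 5.3 kcal/mol higher, in electronic energy in the gas phase.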